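`CC(C)/[CH:6]=[S+:4]/[O-:1].C[C:3](C1CC1)=[CH2:8]>>CC(C)[C@H:6]1[S:4][O:1][C@:3](C)(C2CC2)[CH2:8]1`

`CC(C)/[CH:6]=[S+:4]/[O-:1].C[C:3](c1ncco1)=[CH2:8]>>CC(C)[C@H:6]1[S:4][O:1][C@:3](C)(c2ncco2)[CH2:8]1`

Taken from left to right as drawn, the one reaction is a 1,3-dipolar cycloaddition of a sulfine (a thiocarbonyl oxide) to an alkene and so is the other.

The same sulfine stands on the left-hand side of the cyclopropyl member and of the oxazol-2-yl member. In it, C6 carries an isopropyl group and one hydrogen and is double-bonded to S4; S4 bears a formal positive charge, and O1, attached to S4, a formal negative charge. Its partner in each reaction is an alkene with a C8-C3 double bond: C8 is a methylene end, and C3 carries a methyl group and the group that varies. The right-hand side of each member is a single molecule, a five-membered ring running C6, S4, O1, C3, C8 and back to C6. Two bonds are new there: C6-C8 and O1-C3. C6-S4 drops to a single bond, C8-C3 drops to a single bond, and the formal charges on S4 and O1 are gone. The one group that is changed sits directly on C3, on both sides of each reaction. In the cyclopropyl member it is a three-membered carbon ring. In the oxazol-2-yl member it is a five-membered ring holding one oxygen and one nitrogen, joined to C3 through the ring carbon between those two atoms.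

A difference of 1.0 kcal/mol or less is too close to call; above that, the lower reaction energy is the more negative or less positive one; only the kind of energy changes; level and medium stay B3LYP-D3(BJ)/def2-SVP and the gas phase; for both members the reaction energy is taken between the separate, relaxed molecules of the two sides, right-hand side less left-hand side; neither kind of energy has structures of its own: structures and harmonic frequencies are those of B3LYP-D3(BJ)/def2-SVP; free energy is meant at 298.15 K, with each molecule as an ideal gas at 1 atm; two molecules end as one in both reactions: translation and rotation are given up for vibration, a loss of entropy that the free energy counts and the electronic energy does not.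

In electronic energy the cyclopropyl member shows a reaction energy of -47.2 kcal/mol, the oxazol-2-yl member one of -42.6 kcal/mol, so that the cyclopropyl member lies 4.6 kcal/mol lower.

The reaction energies in free energy are -28.4 kcal/mol (the cyclopropyl member) and -24.4 kcal/mol (the oxazol-2-yl member); the cyclopropyl member's reaction energy is the lower of the two, by 4.0 kcal/mol.

On paper, the oxazol-2-yl member's reaction forwards and the cyclopropyl member's backwards add up to an exchange, whose energy is the oxazol-2-yl member's reaction energy less the cyclopropyl member's.

As the kind of energy changes, the cyclopropyl member's reaction energy shifts by +18.8 kcal/mol, the oxazol-2-yl member's by +18.2 kcal/mol; that takes the difference from +4.6 kcal/mol to +4.0 kcal/mol: a change of 0.6 kcal/mol.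

For this class the count runs over 480 pairs, which draw on 376 reactions: 0.5 kcal/mol is the median size of a difference's change, 18.6 kcal/mol that of a reaction energy's shift; in eight pairs out of ten the change is 1.0 kcal/mol or less; a lower member can be named in electronic energy in 374 pairs: in free energy the same member is lower in 337, the other in none, and the call is too close in 37; that count includes this pair.

Given a further pair from this class, the difference in electronic energy serves as the estimate in free energy, to within 1.0 kcal/mol eight times out of ten; in 337 of the 374 ranked pairs the lower member stays the same; single reaction energies are shifted at least twice as much, 18.6 kcal/mol against 0.5 kcal/mol in the median; what is measured is the change of the kind of energy, not the error of the harmonic treatment.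

In this pair the difference changes by 0.6 kcal/mol, within the rule's 1.0 kcal/mol; and the cyclopropyl member keeps the lower reaction energy from electronic energy to free energy.

How often such an estimate holds was counted on some computed cases of the class; for further cases it may hold less often.

The def2-SVP basis is too small for the bonds of oxidised sulfur. B3LYP-D3(BJ)/def2-SVP puts the electronic reaction energies too low: on the same geometries ωB97M-V/def2-TZVP gives -38.6 kcal/mol for the cyclopropyl member and -35.8 kcal/mol for the oxazol-2-yl member.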